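Question: for the rearrangement `C/[CH:13]=[CH:9]/[CH2:3][O:6][c:5]1[cH:2][cH:7][c:4](C=O)[cH:8][cH:11]1>>C[C@H:13]([CH:9]=[CH2:3])[C@H:2]1[C:5](=[O:6])[CH:11]=[CH:8][C:4](C=O)=[CH:7]1`, say which bonds change, in what sequence, where the transition state lies and how high the barrier is.

Start with the groups around the reacting atoms in `C/[CH:13]=[CH:9]/[CH2:3][O:6][c:5]1[cH:2][cH:7][c:4](C=O)[cH:8][cH:11]1`. O6 is an ether oxygen joined to the ring carbon C5 on one side and to the methylene carbon C3 on the other. C3 is bonded to C9, which is drawn with a double bond to C13, and C13 carries a methyl group. C2 is the ring carbon next to C5 and bears a hydrogen. C4, across the ring from C5, carries the aldehyde group. In the product `C[C@H:13]([CH:9]=[CH2:3])[C@H:2]1[C:5](=[O:6])[CH:11]=[CH:8][C:4](C=O)=[CH:7]1` C13 is attached to C2, C3 has become a terminal methylene carbon and O6 is a ketone oxygen on C5. Reading one drawing against the other, C2-C13 forms and O6-C3 breaks. C5-O6 rises to a double bond, and so does C3-C9. C9-C13 drops to a single bond, and C2-C5 and C2-C7 end as single bonds in the product ring. The six atoms C13, C9, C3, O6, C5 and C2 make up the ring of the transition state, which is a chair.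

From the structures alone, the forecaster reasoned that the ring gives up its benzene-type bonding in this step, so the transition state should not come at the start of the path. It reasoned further that conjugation of the new ketone would already set in as C5-O6 shortens, and it concluded that the transition state would be central. The forecaster thought that the aldehyde group should make C2 a poorer partner for C13, and that the methyl group on C13 would make that end less willing to bond. Both effects were expected to push the barrier up a little. The forecaster argued that O6-C3 would be weakened by the aryloxide-like and allyl-like character developing on either side of it, so that it would change before C2-C13. It pictured a single transition state with no intermediate, and thus a path that would run in one stage.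

Now follow the path. On conventions, what follows is electronic energy at B3LYP-D3(BJ)/def2-SVP in the gas phase wherever nothing else is named, with each barrier counted from the minimum at the reactant end of the path, and bond orders are Wiberg bond orders in the IAO basis and charges are IAO charges. Look at the ether bond and at the gap between C2 and C13 on the way up: at 27% of the stretch of the path in which the bonds change the electronic energy at B3LYP-D3(BJ)/def2-SVP in the gas phase is 26.9 kcal/mol above the minimum at the reactant end of the path, with C2-C13 at 2.54 Å (bond order 0.10), O6-C3 at 1.87 Å (0.58). Beyond the top the same two contacts are the ones to watch: at 77% of that stretch the energy is 32.3 kcal/mol, with C2-C13 at 2.00 Å (bond order 0.58), O6-C3 at 2.44 Å (0.09). As to the sequence, the blind forecast that O6-C3 would change before C2-C13 along the path holds: along the path O6-C3 changes before C2-C13. The forecast that the path would run in one stage holds: the path has a single stage. Where is the top itself? The transition state lies at 58% of the stretch of the path in which the bonds change. On its position, the blind forecast that the transition state would be central holds: judged by how far the bond changes have come, the transition state is central. The height of the top comes out as a barrier of 34.7 kcal/mol in electronic energy above the minimum at the reactant end of the path at B3LYP-D3(BJ)/def2-SVP in the gas phase. Single-point energies on the same geometries give a barrier of 40.7 kcal/mol in electronic energy above the minimum at the reactant end of the path at ωB97M-V/def2-TZVP//B3LYP-D3(BJ)/def2-SVP in the gas phase. For the height, the blind forecast of 33.0 kcal/mol for the barrier in electronic energy above the minimum at the reactant end of the path at B3LYP-D3(BJ)/def2-SVP in the gas phase lies 1.7 kcal/mol under the calculated value and counts as a hit.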